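The forecaster asked first which atoms of the two molecules should meet. The structures to reason from are `COC/[C:8](C)=[S+:3]/[O-:5].CC(=O)[C:1]#[CH:4]>>COC[C@@:8]1(C)[S:3][O:5][C:1](C(C)=O)=[CH:4]1`. The step drawn here, read from left to right, is a 1,3-dipolar cycloaddition of a sulfine (a thiocarbonyl oxide) to an alkyne. Partner A is `COC/[C:8](C)=[S+:3]/[O-:5]`, which bears S3, O5 and C8, and partner B is `[CH:4]#[C:1]C(C)=O`, which bears C1 and C4.

Read off the drawing, C8 carries a methyl and a methoxymethyl group, C1 carries the acetyl group, and C4 carries a hydrogen. Two bonds form, C8-C4 and O5-C1, so a five-membered ring closes through C8, S3, O5, C1 and C4. In the same step the triple bond C4-C1 drops to a double bond, and C8-S3 drops to a single bond.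

What has to be known about the two ends before any distance can be named? The forecaster reasoned that C8 should be the nucleophilic end of the dipole. It reasoned that C4 should be the electrophilic end of partner B because of its beta position to the ketone carbonyl. The forecaster concluded that C8-C4 should be the shorter forming bond at the transition state, and that O5-C1 should still be long.

And the height of the climb? The forecaster judged partner A a reactive dipole and partner B an activated dipolarophile, and it expected a linear alkyne to add to the barrier because it would have to bend. It thought of that barrier as counted from the complex of the two partners.

What of the place of the transition state along the path? The forecaster expected two strong new bonds to outweigh the weak pi systems lost. It concluded that the step would be clearly exothermic, and that the transition state would be central.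

Each of these claims needs a number. Is there a saddle point between the two ends of the path at all? The optimised structure has a single imaginary frequency of 387i cm-1, and the path runs in one stage. Which of the forming bonds carries the motion across that saddle? C8-C4 makes up 75% of the stretching of the two forming bonds in the imaginary mode, and O5-C1 makes up 25% of the stretching of the two forming bonds in the imaginary mode.

Now the distances, which can be checked one at a time. The same structure has C8-C4 measuring 2.09 Å at the transition state; the forecast of 2.20 Å for C8-C4 came out 0.11 Å too long, which counts as a hit. Across the oxygen end it has O5-C1 measuring 2.36 Å; the forecast of 2.55 Å for O5-C1 came out 0.19 Å too long. How much of each distance remains to close? The path ends with C8-C4 measuring 1.51 Å at the product end of the path and O5-C1 measuring 1.36 Å.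

Before any energy can be trusted, its terms have to be fixed. The level is ωB97X-D/def2-TZVP//B3LYP-D3(BJ)/def2-SVP in the gas phase and the energies are given in electronic energy, unless something else is named; a barrier is counted from the complex of the two partners. What does the whole step deliver between its two ends? The calculation reports a reaction energy in electronic energy between the minima at the two ends of the path at ωB97X-D/def2-TZVP//B3LYP-D3(BJ)/def2-SVP in the gas phase that comes to -44.9 kcal/mol.

Does a surrounding medium matter to the climb? Going from the gas phase to a conductor-like polarizable continuum model of acetonitrile at B3LYP-D3(BJ)/def2-SVP, in electronic energy, raises the barrier, counted from the separated molecules, by 1.7 kcal/mol. A second check comes next. Going from the gas phase to the SMD (solvation model based on density) continuum model of acetonitrile at B3LYP-D3(BJ)/def2-SVP, in electronic energy, moves the barrier, counted from the separated molecules, by 0.9 kcal/mol, which counts as about the same. A third stands beside it. Going from the gas phase to a conductor-like polarizable continuum model of toluene at B3LYP-D3(BJ)/def2-SVP, in electronic energy, raises the barrier, counted from the separated molecules, by 1.1 kcal/mol.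

How high is the climb itself, and how much of the answer hangs on the functional? On the geometries optimised at B3LYP-D3(BJ)/def2-SVP, the saddle point's and those of the minima on both sides, the barrier in electronic energy above the complex of the two partners in the gas phase comes to 19.5 kcal/mol at B3LYP-D3(BJ)/def2-SVP, 18.0 kcal/mol at B3LYP-D3(BJ)/6-31G(d), 21.7 kcal/mol at M06-2X/6-31G(d), 17.8 kcal/mol at PBE0-D3(BJ)/def2-SVP and 26.9 kcal/mol at ωB97X-D/def2-TZVP. The blind forecast of 17.0 kcal/mol for the barrier in electronic energy above the complex of the two partners at ωB97X-D/def2-TZVP//B3LYP-D3(BJ)/def2-SVP in the gas phase came out 9.9 kcal/mol too low.

Which pair of frontier orbitals faces the narrower gap? In the calculation, partner A has the HOMO of partner A at -6.4 eV at B3LYP-D3(BJ)/def2-SVP and the LUMO of partner A at -1.9 eV at B3LYP-D3(BJ)/def2-SVP. Partner B has the HOMO of partner B at -7.4 eV at B3LYP-D3(BJ)/def2-SVP and the LUMO of partner B at -1.8 eV at B3LYP-D3(BJ)/def2-SVP. The gap from the HOMO of partner B to the LUMO of partner A at B3LYP-D3(BJ)/def2-SVP, 5.5 eV, is larger than the gap from the HOMO of partner A to the LUMO of partner B at B3LYP-D3(BJ)/def2-SVP, 4.6 eV.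

Does charge cross in that direction? Here the terms need fixing too. By bond order is meant the Wiberg bond order in the IAO basis, by charge the IAO charge, at B3LYP-D3(BJ)/def2-SVP. Partner A has given up 0.04 e of charge at the transition state, and partner B has taken up 0.04 e of charge at the transition state.

How much of each bond change has happened at the transition state? The forming bonds stand at C8-C4 with a bond order of 0.40 at the transition state and O5-C1 with a bond order of 0.21. The bonds that give way stand at C8-S3 with a bond order of 1.25, C4-C1 with a bond order of 2.44 and S3-O5 with a bond order of 1.19. C8-C4 stands at 40% of its change in bond order, and O5-C1 stands at 20% of its change in bond order. The two forming bonds have made 30% of their change in bond order on average, and the calculation adds a synchronicity of 0.66 at the transition state.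

Where, then, does this structure stand on the path? The blind forecast that the transition state would be central does not hold: this is an early transition state.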